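Start with what sits on the reacting atoms in `[H]/[N:4]=[C:6](\C=C)[C:7](O)=[C:2](N)[NH2:1]`. N1 is an amino nitrogen on C2, and C2 carries a second amino group beside it. C2 is drawn with a double bond to C7, which bears a hydroxyl group. C7 is joined by a single bond to C6, and C6 carries a vinyl group and the imine nitrogen N4. The product is `[H]/[N:1]=[C:2](N)/[C:7](O)=[C:6](/C=C)[NH2:4]`. H1 changes its place: N1-H1 breaks and N4-H1 forms. Along the chain the drawn double bonds each move by one position. C2-N1 rises to a double bond, and C7-C2 drops to a single bond. C7-C6 rises to a double bond, and C6-N4 drops to a single bond. With H1 counted in, the reacting atoms form a ring of six atoms at the transition state.

From the structures alone, the forecaster reasoned that H1 would simply slide from one nitrogen to the other while the double bonds shift. It expected the two ends of the path to be nearly balanced in energy, since giver and taker of H1 are both nitrogen and the two halves of the chain merely swap roles. The transition state should therefore sit about midway. The forecaster thought that neither of the two bonds to H1 would have a reason to go ahead of the other. It expected one continuous event with nothing to pause at on the way. For the height of the climb, the forecaster argued that the bend imposed by the six-membered ring would keep the cost up, while it thought the conjugated chain would keep that cost moderate.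

Now the path itself. Two conventions are needed beforehand: by bond order is meant the Wiberg bond order in the IAO basis, by charge the IAO charge. On the energies, barriers are counted from the minimum at the reactant end of the path; unless something else is named they are given in electronic energy, in the gas phase, at B3LYP-D3(BJ)/def2-SVP.

The place to look is H1 and its two nitrogen neighbours, on the reactant side of the path. There, 26% into the stretch of the path in which the bonds change, the electronic energy at B3LYP-D3(BJ)/def2-SVP in the gas phase stands at 1.3 kcal/mol above the minimum at the reactant end of the path; N4-H1 is 1.56 Å long (bond order 0.21), N1-H1 is 1.08 Å long (0.69).

Next, look at the same two distances around the top of the path. According to the calculation, the transition state comes at 48% of the stretch of the path in which the bonds change. Just beyond it, 51% into the stretch of the path in which the bonds change, the electronic energy at B3LYP-D3(BJ)/def2-SVP in the gas phase stands at 3.1 kcal/mol above the minimum at the reactant end of the path; N4-H1 is 1.27 Å long (bond order 0.47), N1-H1 is 1.28 Å long (0.44).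

How do the two bonds to H1 stand against each other in their progress? The calculation finds that N4-H1 is half changed at 51% of the stretch of the path in which the bonds change, and that N1-H1 is half changed at 51% of that stretch. On the sequence: the blind forecast that the two bonds would change together along the path is left without a verdict here. On the position of the saddle point: the forecast that the transition state would be central holds: judged by how far the bond changes have come, the transition state is central. On the shape of the path: the forecast that the path would run in one stage holds: the path has a single stage.

What remains is the height of the climb. For this hydrogen shift the calculation gives a 3.4 kcal/mol barrier in electronic energy above the minimum at the reactant end of the path at B3LYP-D3(BJ)/def2-SVP in the gas phase. On the same geometries it gives a 5.7 kcal/mol barrier in electronic energy above the minimum at the reactant end of the path at ωB97M-V/def2-TZVP//B3LYP-D3(BJ)/def2-SVP in the gas phase. On the height: the blind forecast of 12.0 kcal/mol for the barrier in electronic energy above the minimum at the reactant end of the path at B3LYP-D3(BJ)/def2-SVP in the gas phase came out 8.6 kcal/mol too high.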